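`C[C:8](=[O:1])[C:10](C1CCC1)=[C:3]=[O:4].C[C:7](C(F)(F)F)=[O:9]`

The bonds to make, O1-C7 and C3-O9, and the double bonds to give up, you can read straight off the labelled scheme: `C[C:8](=[O:1])[C:10](C1CCC1)=[C:3]=[O:4].C[C:7](C(F)(F)F)=[O:9]>>C[C:8]1=[C:10](C2CCC2)[C:3](=[O:4])[O:9][C@:7](C)(C(F)(F)F)[O:1]1`. The step drawn here, read from left to right, is a [4+2] cycloaddition of an alpha-oxoketene with a carbonyl compound to a 1,3-dioxin-4-one.

What are the two molecules? On the left stands `C[C:8](=[O:1])[C:10](=[C:3]=[O:4])C1CCC1`, the alpha-oxoketene. Its ketene unit is C10, C3 and O4 in a row, with C10 doubly bonded to C3 and C3 doubly bonded to O4. C10 carries a cyclobutyl group and an acetyl group, whose carbonyl carbon is C8 and whose oxygen is O1. Beside it stands the carbonyl compound, `C[C:7](=[O:9])C(F)(F)F`: C7 is doubly bonded to O9 and bears a methyl group and a trifluoromethyl group.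

Which atoms join? O1 of the acetyl group bonds to C7 of the ketone, and O9 of the ketone bonds to C3 of the ketene. What becomes of the double bonds? O1-C8 drops to a single bond, C7-O9 drops to a single bond, and C10-C3 drops to a single bond. C8-C10 rises to a double bond. O4 stays on C3, and you see it drawn as a carbonyl oxygen on both sides of the arrow. Does any pair of atoms come apart? No: every pair joined on the left is still joined on the right.

What is new in the product, `C[C:8]1=[C:10](C2CCC2)[C:3](=[O:4])[O:9][C@:7](C)(C(F)(F)F)[O:1]1`? You now have a six-membered ring of O1, C8, C10, C3, O9 and C7, and C7 bears both ring oxygens beside its methyl and trifluoromethyl groups, drawn as a stereocentre of one configuration.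

The geometries come from B3LYP-D3(BJ)/def2-SVP; the barriers, electronic energies in the gas phase, count from the separated molecules. This step's barrier reads 3.1 kcal/mol at B3LYP-D3(BJ)/def2-SVP and 8.0 kcal/mol at ωB97M-V/def2-TZVP, a move by +4.9 kcal/mol. The class's own record, 43 steps computed alike: a median move of +4.6 kcal/mol, eight of ten from +3.7 kcal/mol to +5.6 kcal/mol: this step lies inside that span. What to allow for on a next step of this class computed alike: 1.0 kcal/mol around the barrier at B3LYP-D3(BJ)/def2-SVP with the class's median added, as in eight of ten or more of these steps. On this step itself 3.1 kcal/mol with the median added gives 7.7 kcal/mol, 0.3 kcal/mol from the 8.0 kcal/mol at ωB97M-V/def2-TZVP: within that allowance.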